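Chloro member: `c1ccc([C:2]#[N+:6][S-:4])cc1.Cl[C:5]#[CH:7]>>Cl[c:5]1[c:2](-c2ccccc2)[n:6][s:4][cH:7]1`

Methoxymethyl member: `c1ccc([C:2]#[N+:6][S-:4])cc1.COC[C:5]#[CH:7]>>COC[c:5]1[c:2](-c2ccccc2)[n:6][s:4][cH:7]1`

The two reactions shown share their class: either one, taken from left to right as drawn, is a 1,3-dipolar cycloaddition of a nitrile sulfide to an alkyne.

Both reactions start from the same nitrile sulfide: a phenyl ring on C2, C2 triple-bonded to N6, and N6 bonded to S4, with a formal plus charge on N6 and a formal minus charge on S4. Its partner on the left-hand side is in each case a terminal alkyne: C5 and C7 are joined by a triple bond, and C7 carries a hydrogen. The right-hand side is a single molecule in each case, built around a five-membered ring of three carbons, one nitrogen and one sulfur. Two bonds form, the same two in both reactions: C2-C5 and S4-C7. They close the ring. No bond breaks. C2-N6 and C5-C7, triple on the left, are ring bonds on the right, and the formal charges on N6 and S4 are gone. The one group that differs sits on C5: a chlorine atom in the chloro member, a methoxymethyl group in the methoxymethyl member, bonded through its methylene carbon. On both sides of each reaction it stands directly on C5, one of the atoms whose bonds change. In the ring, C5 lies between C2, the carbon with the phenyl ring, and C7, the carbon with the hydrogen.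

The structures of reactants and products were optimised once, at B3LYP-D3(BJ)/def2-SVP, and their harmonic frequencies come from that level too; lower means more negative or less positive, and a lower member is named only where the two differ by more than 1.0 kcal/mol; the reaction energies compared come from the single level B3LYP-D3(BJ)/def2-SVP, for the gas phase; for both members the reaction energy is taken between the separate, relaxed molecules of the two sides, right-hand side less left-hand side; in the free energies the temperature is 298.15 K and each molecule is an ideal gas at 1 atm; both reactions join two molecules into one; the entropy lost with the free motion of two molecules enters only the free energy, with a plus sign.

In electronic energy the chloro member shows a reaction energy of -83.4 kcal/mol, the methoxymethyl member one of -81.6 kcal/mol: the chloro member is lower in reaction energy by 1.8 kcal/mol.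

The chloro member's reaction energy in free energy amounts to -67.6 kcal/mol, the methoxymethyl member's to -63.0 kcal/mol: the chloro member is lower in reaction energy by 4.6 kcal/mol.

Run the methoxymethyl member's reaction forwards and the chloro member's backwards, on paper: the energy of that exchange is the methoxymethyl member's reaction energy less the chloro member's.

Between electronic energy and free energy the shifts in reaction energy are +15.8 kcal/mol for the chloro member, +18.6 kcal/mol for the methoxymethyl member: the difference goes from +1.8 kcal/mol to +4.6 kcal/mol, a change of 2.8 kcal/mol.

The count for this class covers 434 pairs built from 325 reactions: this change of the kind of energy shifts a reaction energy by 17.2 kcal/mol and the difference within a pair by 0.4 kcal/mol, median sizes; in eight pairs out of ten the difference changes by at most 0.9 kcal/mol; 229 pairs can be ranked in electronic energy, and in free energy the ranking is unchanged in 205, reversed in none and lost, as too close, in 24; this pair is one of the pairs counted for the class.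

On a further pair from this class, no correction is applied: the difference in electronic energy is taken over in free energy, and eight times out of ten that misses by 0.9 kcal/mol or less; of the 229 ranked pairs the ranking survives in 205; single reaction energies are shifted at least twice as much, 17.2 kcal/mol against 0.4 kcal/mol in the median; the counts compare one setting with the other and give no verdict on the harmonic treatment.

For this pair the rule is off by 2.8 kcal/mol, a miss outside the 0.9 kcal/mol that covers eight pairs in ten; in electronic energy as in free energy, the lower reaction energy belongs to the chloro member.

How often such an estimate holds was counted on some computed cases of the class; for further cases it may hold less often.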